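A forecaster given only the drawing `C1CC1[N+:2](=[CH2:3])[O-:4].C[C:6](C)=[CH:1]C(F)F>>C[C:6]1(C)[CH2:3][N:2](C2CC2)[O:4][C@H:1]1C(F)F` would look first at the alkene and ask which of its carbons each end of the other molecule should reach. As drawn, from left to right, this step is a 1,3-dipolar cycloaddition of a nitrone to an alkene. Partner A is `[CH2:3]=[N+:2]([O-:4])C1CC1`, which bears N2, C3 and O4, and partner B is `C[C:6](C)=[CH:1]C(F)F`, which bears C1 and C6. In the product C3 is joined to C6 and O4 to C1, so C3-C6 and O4-C1 form and a five-membered ring closes that holds C1, C6, C3, N2 and O4. C3-N2 drops to a single bond, and C6-C1 drops to a single bond. The drawing places two methyl groups on C6, a difluoromethyl group on C1 and a cyclopropyl group on N2. C6 ends up bonded to four carbons.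

The forecaster reasoned that the difluoromethyl group should lower the empty orbital of partner B. The forecaster argued that forming a quaternary carbon at C6 should add to the barrier, and it expected the difluoromethyl group to offset only part of that cost. It thought that the same cost should hold C3-C6 back. It reasoned that C1 should be easier to reach and that O4 should be the more nucleophilic end of partner A. The forecaster therefore expected O4-C1 to be the shorter forming bond at the transition state and C3-C6 to stay clearly longer. The forecaster pictured both forming bonds as still unfinished there, and it judged that the saddle point should be central.

Now the calculation. The computed saddle point carries a single imaginary frequency of 425i cm-1, and the path has a single stage. Its optimised structure has a C3-C6 distance of 2.06 Å at the transition state. The forecast of 2.32 Å for C3-C6 came out 0.26 Å too long. On the oxygen side the same structure shows an O4-C1 distance of 2.14 Å. The forecast of 2.12 Å for O4-C1 came out 0.02 Å too short, which counts as a hit. The forecast that O4-C1 would be the shorter forming bond does not hold: C3-C6 is the shorter at the transition state. The finished ring has a C3-C6 distance of 1.55 Å at the product end of the path and an O4-C1 distance of 1.44 Å.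

Bond orders give a second view of the saddle point. Charges are IAO charges and bond orders are Wiberg bond orders in the IAO basis, at B3LYP-D3(BJ)/def2-SVP. The two new contacts appear as C3-C6 with a bond order of 0.46 at the transition state and O4-C1 with a bond order of 0.35. Inside the partners the structure has C3-N2 with a bond order of 1.31, C6-C1 with a bond order of 1.41 and N2-O4 with a bond order of 1.22. C3-C6 stands at 48% of its change in bond order, and O4-C1 stands at 37% of its change in bond order. On average the two forming bonds stand at 42% of their change in bond order. The blind forecast that the transition state would be central holds: the saddle point is central.

Energies come next. Unless the sentence names something else, read every energy as free energy (low modes after Grimme, 1 atm) at ωB97M-V/def2-TZVP on geometries from B3LYP-D3(BJ)/def2-SVP in the gas phase and every barrier as measured from the complex of the two partners. Reaching the saddle-point geometry takes work on both molecules: the electronic distortion energy of partner A at B3LYP-D3(BJ)/def2-SVP in the gas phase, 15.6 kcal/mol, is larger than that of partner B, 13.8 kcal/mol. The 15.6 kcal/mol of electronic energy to distort partner A, the 13.8 kcal/mol of electronic energy to distort partner B and the electronic interaction energy of -21.4 kcal/mol between them add up to the barrier of 8.0 kcal/mol in electronic energy above the separated molecules at B3LYP-D3(BJ)/def2-SVP in the gas phase. The finished ring comes with a -16.4 kcal/mol reaction energy at ωB97M-V/def2-TZVP//B3LYP-D3(BJ)/def2-SVP in the gas phase, in free energy (low modes after Grimme, 1 atm), between the minima at the two ends of the path. For the step itself the climb comes out as a 23.5 kcal/mol barrier at ωB97M-V/def2-TZVP//B3LYP-D3(BJ)/def2-SVP in the gas phase, in free energy (low modes after Grimme, 1 atm), above the complex of the two partners. The blind forecast of 23.0 kcal/mol for the barrier in free energy (low modes after Grimme, 1 atm) above the complex of the two partners at ωB97M-V/def2-TZVP//B3LYP-D3(BJ)/def2-SVP in the gas phase came out 0.5 kcal/mol too low, which counts as a hit.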